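`[cH:10]1[c:1](-[c:9]2[c:4]3n(n[cH:7]2)c(NCc2ncccc2)cc([n:2]3)C)[c:3]([CH3:5])cc(c1)F`

A: The part that moves is the fluorinated benzene ring with its methyl group, held by C1-C9 to the five-membered ring of a fused bicycle. The other ring of that bicycle has six members and carries a methyl group and an amine side chain ending in a pyridine ring. Here is the molecule: `[cH:10]1[c:1](-[c:9]2[c:4]3n(n[cH:7]2)c(NCc2ncccc2)cc([n:2]3)C)[c:3]([CH3:5])cc(c1)F`

B: What kind of motion is this?

A: The motion is the passage of two joined aromatic rings through one plane.

B: Which atoms flank the axis, and which meet on the way?

A: Next to the axis, C3 bears a methyl group, C10 bears a hydrogen, C4 belongs to a fused ring and C7 bears a hydrogen. Going through the plane brings C3 past C7 and C10 past C4.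

B: Where do the numbers come from?

A: Behind both geometries and energies stands OrbMol v2, which is a neural network potential.

B: The forecaster, holding only the drawing, set aside the fluorine, the amine side chain and the distant ring methyl as spectators. The forecaster reasoned that conjugation between the electron-rich five-membered ring and the benzene ring favoured flatness, but that the methyl on C3 prevented it. In the flat form on this path, the forecaster pictured that methyl pressing against H7 on C7, while H10 on C10 pointed towards the lone pair of N2 in a mild attraction rather than a clash. The forecaster judged this the easier flat form, because the methyl met only a small hydrogen and not the ring-fusion region. The forecaster also noted that the five-membered ring splayed its outward bonds, which widened the gap and softened the clash compared with a six-membered partner. With in-plane bending and conjugation repaying part of the cost, the forecaster settled on a modest barrier, starting from a twist somewhat short of that in comparable ortho-methyl biaryls joined to six-membered rings.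

A: The scale is gas-phase electronic energy, from the starting minimum. The passage climbs over a barrier of 2.0 kcal/mol. A single starting conformer stands behind the barrier. The end minus the start is 0.0 kcal/mol, too little to call one the lower.

B: How does the geometry run along the path?

A: The twist about C1-C9 moves from about 40° through 0° at the top of the barrier to about 40°. The torsion C3-C1-C9-C4 is 180° at the top of the barrier. The guess for the twist at the start, 49°, lay about 9° too wide.

B: What happens at the contacts?

A: At the top of the barrier, where C3 meets C7, H5···H7 is down to 2.11 Å. Where C10 passes C4, H10···N2 closes to 2.18 Å at the top of the barrier.

B: And the axis itself?

A: At the top of the barrier C1-C9 measures 1.48 Å; it is 1.47 Å in the starting form and 1.47 Å in the final form. The angle C1-C9-C4 is 127° in the starting form, 127° at the top of the barrier and 126° in the final form.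

B: What was the network trained to copy?

A: The potential was trained to match ωB97M-V/def2-TZVPD.

B: How did the forecast of the energy fare?

A: For the barrier the guess stood at 3.5 kcal/mol, 1.5 kcal/mol too high.

B: Which passage does all this cover?

A: Only this passage was computed, not the one that brings C3 past C4.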